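`COC(=O)[C@H]1[C@@H](S(C)(=O)=O)[C@H:2]2[CH:9]=[N:4][C@:6]1(C)[N:5]=[N:7]2`

Let us start with what sits where on the board. C6 carries a methyl group and is bonded to N4, to N5 and to the ring carbon that bears the ester group. C2 carries one hydrogen and is bonded to C9, to N7 and to the ring carbon that bears the methylsulfonyl group. N5 and N7 are joined by a double bond and bridge C6 and C2, and C9 and N4 are joined by a double bond as well. The step we are looking at is `COC(=O)[C@H]1[C@@H](S(C)(=O)=O)[C@H:2]2[CH:9]=[N:4][C@:6]1(C)[N:5]=[N:7]2>>COC(=O)[C@H]1[C@@H](S(C)(=O)=O)[CH:2]=[CH:9][N:4]=[C:6]1C.[N:7]#[N:5]`. As drawn, from left to right, this step is a retro-Diels-Alder loss of dinitrogen from the bicyclic adduct of an azine and an alkene. C6-N5 and N7-C2 break, and N5 and N7 leave as dinitrogen. In the drawn product, C2-C9 rises to a double bond, C6-N4 rises to a double bond, N5-N7 rises to a triple bond, and C9-N4 drops to a single bond.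

What should we look for along the way? From the structures one would expect a single transition state and no intermediate. The forecaster reasoned that the methyl group and the lone pair on N4 should help C6 as C6-N5 stretches. C2 should get no such help from its neighbour with the methylsulfonyl group. So the forecaster expected C6-N5 to change before N7-C2 within that one stage. The forecaster reasoned that the loss of dinitrogen should provide a strong driving force. That driving force should make the transition state early. The forecaster judged that two bonds loosening in concert should need thermal activation, and that the help at C6 should trim the barrier only somewhat.

With all that on the board, we turn to the calculation. Energies are given in electronic energy at B3LYP-D3(BJ)/def2-SVP in the gas phase, unless something else is named, and a barrier is counted from the minimum at the reactant end of the path. The bond orders are of Wiberg's kind, in the IAO basis and the charges are IAO charges. The blind forecast that the path would run in one stage holds: the path has a single stage.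

Where on the path does the transition state lie? The transition state comes at 23% of the stretch of the path in which the bonds change. Take C6-N5 and N7-C2: 24% into the stretch of the path in which the bonds change, the electronic energy at B3LYP-D3(BJ)/def2-SVP in the gas phase stands at 5.2 kcal/mol above the minimum at the reactant end of the path; C6-N5 is 1.80 Å long (bond order 0.57), N7-C2 is 1.84 Å long (0.56). The blind forecast that the transition state would be early holds: the two breaking bonds have made 35% of their change in bond order at the transition state, on average: by that measure (under 40% early, over 60% late) it is early; where it lies on the way, in per cent of the stretch, is another measure.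

Do the two breaking bonds change together or one after the other? N7-C2 and C6-N5 are about equally far along at the transition state. C6-N5 is half changed at 32% of the stretch of the path in which the bonds change, and N7-C2 is half changed at 31% of that stretch. The blind forecast that C6-N5 would change before N7-C2 along the path stays open: the calculation does not settle it.

We return to C6-N5 and N7-C2: 99% into the stretch of the path in which the bonds change, the electronic energy at B3LYP-D3(BJ)/def2-SVP in the gas phase stands at 24.8 kcal/mol below the minimum at the reactant end of the path; C6-N5 is 2.49 Å long (bond order 0.05), N7-C2 is 2.55 Å long (0.05). The point at 99% of that stretch is not the path's end: its energy stands 15.0 kcal/mol above the minimum at the product end of the path. The step comes out with a -39.8 kcal/mol reaction energy in electronic energy between the minima at the two ends of the path at B3LYP-D3(BJ)/def2-SVP in the gas phase.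

How high is the barrier of this step? The calculation gives an 8.6 kcal/mol barrier in electronic energy above the minimum at the reactant end of the path at ωB97M-V/def2-TZVP//B3LYP-D3(BJ)/def2-SVP in the gas phase. Beside it stands a 5.2 kcal/mol barrier in electronic energy above the minimum at the reactant end of the path at B3LYP-D3(BJ)/def2-SVP in the gas phase. The blind forecast of 35.0 kcal/mol for the barrier in electronic energy above the minimum at the reactant end of the path at B3LYP-D3(BJ)/def2-SVP in the gas phase came out 29.8 kcal/mol too high.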